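A student asks: what happens along the path of `C[SiH:8](C)[CH2:9][C:3](c1cccc(C#N)c1)=[O:4]>>C[SiH:8](C)[O:4][C:3](c1cccc(C#N)c1)=[CH2:9]`?

Let us start with what the drawing tells us, atom by atom. Si8 carries two methyl groups and one hydrogen, and its fourth bond goes to C9, a methylene carbon. C9 is bonded to C3, the carbon of the ketone, and C3 also holds the oxygen O4 and a benzene ring. That ring has a cyano group in the meta position to C3. The molecule carries no formal charges on either side of the arrow.

On the right-hand side Si8 sits on O4, and C9 is a methylene end joined to C3. So Si8-O4 forms, Si8-C9 breaks, C9-C3 rises to a double bond and C3-O4 drops to a single bond. C9, C3 and O4 make a chain of three atoms, so Si8 ends up at the other end of that chain. Si8 keeps its two methyl groups and its hydrogen on both sides, and the ring with its cyano group stays as drawn.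

The step drawn here, read from left to right, is a 1,3-shift of a silyl group from carbon to oxygen.

Heights and places along the path are what the calculation adds. For the numbers to come, by bond order is meant the Wiberg bond order in the IAO basis. Barriers are counted from the minimum at the reactant end of the path; unless something else is named they are given in electronic energy, in the gas phase, at B3LYP-D3(BJ)/def2-SVP.

Take Si8 with its two partners, O4 and C9: at 23% of the stretch of the path in which the bonds change the electronic energy at B3LYP-D3(BJ)/def2-SVP in the gas phase is 22.3 kcal/mol above the minimum at the reactant end of the path, with Si8-O4 at 2.25 Å (bond order 0.16), Si8-C9 at 2.01 Å (0.74). Keep an eye on C9 and O4 as the walk goes on.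

Where does the transition state lie? The transition state comes at 56% of the stretch of the path in which the bonds change. Judged by how far the bond changes have come at the transition state, 54% on average (under 40% early, over 60% late), the transition state is central; the per cent of the stretch says where it lies on the way, which is another measure.

How high is the climb to that point? The calculation finds a barrier in electronic energy above the minimum at the reactant end of the path at B3LYP-D3(BJ)/def2-SVP in the gas phase that comes to 33.9 kcal/mol. Right beside it stands a barrier in electronic energy above the minimum at the reactant end of the path at ωB97M-V/def2-TZVP//B3LYP-D3(BJ)/def2-SVP in the gas phase that comes to 30.3 kcal/mol.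

The path has a single stage.

Now look again at Si8, O4 and C9: at 98% of the stretch of the path in which the bonds change the electronic energy at B3LYP-D3(BJ)/def2-SVP in the gas phase is 16.2 kcal/mol above the minimum at the reactant end of the path, with Si8-O4 at 1.77 Å (bond order 0.69), Si8-C9 at 2.74 Å (0.04).

The point at 98% of that stretch is not the path's end: its energy stands 22.1 kcal/mol above the minimum at the product end of the path. Overall the step has a -5.9 kcal/mol reaction energy in electronic energy between the minima at the two ends of the path at B3LYP-D3(BJ)/def2-SVP in the gas phase.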